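Notes to self on this Diels-Alder series. Start with the nitro member as drawn: `O=[N+]([O-])/[CH:2]=[CH:1]/[CH:5]=[CH2:7].CO/[CH:3]=[CH:8]/C#N>>CO[C@@H:3]1[C@@H:2]([N+](=O)[O-])[CH:1]=[CH:5][CH2:7][C@H:8]1C#N`. The dienophile is `CO/[CH:3]=[CH:8]/C#N`: C3 carries a methoxy group through its oxygen, C8 carries a cyano group, and each of these two carbons also carries one hydrogen. The diene is `O=[N+]([O-])/[CH:2]=[CH:1]/[CH:5]=[CH2:7]`: C2 carries the nitro group, C1 and C5 are the inner carbons with one hydrogen each, and C7 is a bare methylene end. One reacting carbon of the diene bears the group that varies, and the other reacting carbon bears hydrogens alone.

What has to happen can be read from the drawing. C7-C8 forms, C2-C3 forms, and the reacting atoms make a ring of six atoms at the transition state. C5-C1 rises to a double bond. C7-C5 drops to a single bond, C1-C2 drops to a single bond, and C8-C3 drops to a single bond. The product is `CO[C@H:3]1[C@H:8](C#N)[CH2:7][CH:5]=[CH:1][C@@H:2]1[N+](=O)[O-]`, a six-membered ring with its one ring double bond between C1 and C5. In it the nitro group on C2 and the methoxy group on C3 sit on neighbouring ring carbons, and the cyano group on C8 sits next to the methoxy-bearing carbon. C7 is still a methylene, now between C5 and C8.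

All seven members share this skeleton and these labels, and the dienophile is the same throughout. The group on C2 is what varies, and it sits directly on a reacting atom. The diene of the methyl member is `[CH2:7]=[CH:5]/[CH:1]=[CH:2]/C`, and that of the fluoro member is `[CH2:7]=[CH:5]/[CH:1]=[CH:2]/F`. Sorting by the atom attached to C2 as drawn gives three sets. The nitro member has nitrogen there, with a formal positive charge and two oxygens on it. The cyano, trifluoromethyl and methyl members have carbon there: triple-bonded to nitrogen in the cyano group, carrying three fluorines in the trifluoromethyl group, carrying three hydrogens in the methyl group. The fluoro, chloro and bromo members have the halogen atom itself there, on a single bond to C2.

From the structures alone, one would expect a different sorting, by what each group does to the diene. The forecaster reasoned that the series would reward acceptors on the diene and penalize donors. The forecaster expected that the nitro group would give the lowest barrier as the strongest acceptor. The cyano group should come next, with the trifluoromethyl group a little behind it because it would withdraw only inductively. The forecaster thought that the bromo and chloro groups would land in the middle. The bromo member should sit slightly below the chloro member because its lone pairs would donate least effectively into the diene. The fluoro group should sit above those two because it would donate more strongly into the diene. The forecaster expected that the methyl group would give the highest barrier because it would raise the diene's accepting orbital.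

Now the energies. For these, here the level is ωB97M-V/def2-TZVP//B3LYP-D3(BJ)/def2-SVP in the gas phase, energies are told in electronic energy and a barrier is measured from the separated molecules, save where something else is named. Each member's transition state is the endo one; the exo paths are not compared here. The blind forecast that the barriers would rise in the order the nitro member, the cyano member, the trifluoromethyl member, the bromo member, the chloro member, the fluoro member and the methyl member holds as far as the calculation tells them apart: in rising order of the barrier in electronic energy above the separated molecules at ωB97M-V/def2-TZVP//B3LYP-D3(BJ)/def2-SVP in the gas phase: the nitro member, 22.5 kcal/mol, and the cyano member, 23.1 kcal/mol, about the same; the bromo member, 24.4 kcal/mol, and the chloro member, 24.6 kcal/mol, and the fluoro member, 24.7 kcal/mol, and the trifluoromethyl member, 24.8 kcal/mol, about the same; the methyl member, 27.0 kcal/mol. The series covers a range of 4.5 kcal/mol between the lowest and the highest value of the barrier in electronic energy above the separated molecules at ωB97M-V/def2-TZVP//B3LYP-D3(BJ)/def2-SVP in the gas phase in the series.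

Which other quantity moves along with these barriers? The reaction energy is one place to look. The calculation has a reaction energy for the nitro member of -40.8 kcal/mol in electronic energy between the separate, relaxed molecules of the two sides at ωB97M-V/def2-TZVP//B3LYP-D3(BJ)/def2-SVP in the gas phase. Beside that stands a reaction energy for the cyano member of -37.3 kcal/mol in electronic energy between the separate, relaxed molecules of the two sides at ωB97M-V/def2-TZVP//B3LYP-D3(BJ)/def2-SVP in the gas phase. For comparison there is a reaction energy for the methyl member of -40.1 kcal/mol in electronic energy between the separate, relaxed molecules of the two sides at ωB97M-V/def2-TZVP//B3LYP-D3(BJ)/def2-SVP in the gas phase. Across the series the barrier in electronic energy above the separated molecules at ωB97M-V/def2-TZVP//B3LYP-D3(BJ)/def2-SVP in the gas phase shows no usable straight-line relation with the reaction energy in electronic energy between the separate, relaxed molecules of the two sides at ωB97M-V/def2-TZVP//B3LYP-D3(BJ)/def2-SVP in the gas phase.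

On to the transition state itself, and the new bond at the carbon with the varied group. The optimised structures have C2-C3 at 2.46 Å at the transition state of the nitro member, C2-C3 at 2.39 Å at the transition state of the cyano member and C2-C3 at 2.36 Å at the transition state of the trifluoromethyl member. Next come C2-C3 at 2.24 Å at the transition state of the fluoro member, C2-C3 at 2.29 Å at the transition state of the chloro member and C2-C3 at 2.31 Å at the transition state of the bromo member. The remaining member has C2-C3 at 2.19 Å at the transition state of the methyl member. Does the C2-C3 distance at the transition state go with the barrier?

Among the seven members, in every pair that differs in both, the lower barrier in electronic energy above the separated molecules at ωB97M-V/def2-TZVP//B3LYP-D3(BJ)/def2-SVP in the gas phase goes with the longer C2-C3 distance at the transition state; in one further pair the barrier differs though that distance does not.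

Now for how far each forming bond has come. For that, by bond order is meant the Wiberg bond order in the IAO basis, at B3LYP-D3(BJ)/def2-SVP. The transition state is early in all seven members. C7-C8 has covered 49% of the way to its product bond order at the transition state of the nitro member, and C2-C3 has covered 27% of the way to its product bond order. C7-C8 is further along than C2-C3 at the transition state of the nitro member. Switching to the methyl member, C7-C8 has covered 39% of the way to its product bond order at the transition state of the methyl member, and C2-C3 has covered 40% of the way to its product bond order. C2-C3 and C7-C8 are about equally far along at the transition state of the methyl member. The fluoro member comes next: C7-C8 has covered 38% of the way to its product bond order at the transition state of the fluoro member, and C2-C3 has covered 36% of the way to its product bond order. C7-C8 and C2-C3 are about equally far along at the transition state of the fluoro member. For the other four I note the one bond, C7-C8. C7-C8 has covered 47% of the way to its product bond order at the transition state of the cyano member, and C7-C8 has covered 45% of the way to its product bond order at the transition state of the trifluoromethyl member. Also, C7-C8 has covered 41% of the way to its product bond order at the transition state of the chloro member, and C7-C8 has covered 41% of the way to its product bond order at the transition state of the bromo member. Does the share of its change in bond order that C7-C8 has made at the transition state go with the barrier?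

Among the seven members, in every pair that differs in both, the lower barrier in electronic energy above the separated molecules at ωB97M-V/def2-TZVP//B3LYP-D3(BJ)/def2-SVP in the gas phase goes with the larger share of its change in bond order that C7-C8 has made at the transition state; in five further pairs the barrier differs though that share does not.

One more quantity: how evenly the two forming bonds change at the transition state. In rising order of the synchronicity at the transition state: the nitro member, 0.71; the cyano member, 0.79, and the trifluoromethyl member, 0.84, about the same; the bromo member, 0.90, and the chloro member, 0.91, about the same; the fluoro member, 0.97, and the methyl member, 0.99, about the same.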